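In the ketene `C[CH:8]=[C:1]=O`, a methyl group and one hydrogen sit on C8, which is doubly bonded to C1, and C1 carries a further double bond to an unlabelled oxygen. In the aldehyde `CC(C)(C)[CH:4]=[O:5]`, a tert-butyl group and one hydrogen sit on C4, which is doubly bonded to O5. The right-hand side of the equation is `CC(C)(C)[C@H:4]1[C@@H:8](C)[C:1](=O)[O:5]1`, a beta-lactone. All three structures are neutral as drawn, and every atom of the two reactants reappears in the product, so the step is an addition. The product contains a four-membered ring, which runs O5, C1, C8, C4 and back to O5. C1 retains its double bond to the unlabelled oxygen, which now stands outside the ring, and this carbon and O5 belong to the ester group of the lactone. The methyl group remains on C8 and the tert-butyl group remains on C4, so these two groups stand on neighbouring ring carbons. Each of these carbons keeps its hydrogen and is a stereocentre as drawn. Reading the connections across the equation, C8-C4 forms, linking the carbon that bears the methyl group to the carbon that bears the tert-butyl group. C1-O5 forms as well, linking the carbonyl carbon of the ketene to the oxygen of the aldehyde. Each of the two former double bonds C8-C1 and C4-O5 drops to a single bond, and no bond breaks. The drawing fixes the two ends of this one step; the saddle point between them and the height of the barrier are for the calculation to supply.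

No structure was relaxed in a solvent: each number there rests on single points at the gas-phase geometries and is set against the gas phase; energies are electronic, at B3LYP-D3(BJ)/def2-SVP, the barrier counted from the complex of the two partners; 0.5 kcal/mol or less counts as about the same. The calculation gives the step a barrier of 27.4 kcal/mol in the gas phase. The conductor-like model lowers the barrier by 1.1 kcal/mol in acetonitrile and lowers it by 0.5 kcal/mol in toluene: the second counts as about the same as in the gas phase. SMD lowers the barrier by 1.6 kcal/mol in acetonitrile and lowers it by 0.9 kcal/mol in toluene. Which of the two continuum models is used, the conductor-like one or SMD, moves the barrier by no more than 0.5 kcal/mol for either solvent. The charges are IAO charges. As drawn, the labelled atoms are the ketene carbons C8 and C1, the aldehyde carbon C4 and the aldehyde oxygen O5; C8-C4 and C1-O5 form at them, and C8-C1 and C4-O5 each drop to a single bond. The labelled atoms bear about as much charge, whatever its sign, at the transition state as at the reactant end of the path. Of every 100 steps computed alike whose labelled atoms bear about as much charge, signs aside, at the transition state, acetonitrile in the conductor-like model lowers the barrier in 48, leaves it about the same in 35 and raises it in 17: this step is one of the 48 with the lower barrier; in SMD acetonitrile lowers this step's barrier.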